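`[CH:9]#[N+:5][S-:7].C[C:1](C)=[CH:3]c1ccoc1`

Two methyl groups sit on C1, and C3 carries a furan ring, attached through a ring carbon that is not next to the oxygen, while C9 and S7 are the two ends of the other molecule: `[CH:9]#[N+:5][S-:7].C[C:1](C)=[CH:3]c1ccoc1>>C[C:1]1(C)[S:7][N:5]=[CH:9][C@@H:3]1c1ccoc1`

The step drawn here, read from left to right, is a 1,3-dipolar cycloaddition of a nitrile sulfide to an alkene.

What are you looking at on the left? The first molecule, the nitrile sulfide, is a chain of three heavy atoms: C9 carries one hydrogen and a triple bond to N5, and N5, with a formal positive charge, is bonded to S7, with a formal negative charge. The second molecule is an alkene: C1 and C3 share the double bond, and C3 also carries one hydrogen.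

And on the right? You find one neutral molecule, with a five-membered ring of three carbons, one sulfur and one nitrogen.

Which bonds are new? C9-C3 forms, and S7-C1 forms. Is any bond gone? No bond breaks outright, but C3-C1 drops to a single bond, and C9-N5, triple on the left, is double on the right. In the ring, S7 lies between C1 and N5, and C3 lies between C1 and C9. C3 is drawn as a stereocentre with one defined configuration.

Each reaction energy is taken between the separate, relaxed molecules of the two sides; electronic energies in the gas phase are used throughout; the two levels differ in how the energy is computed, not in the structures: the geometries are those of B3LYP-D3(BJ)/def2-SVP. This step's reaction energy reads -43.3 kcal/mol at B3LYP-D3(BJ)/def2-SVP and -40.3 kcal/mol at B3LYP-D3(BJ)/def2-TZVP: a shift of +3.0 kcal/mol. In this class, with 792 steps counted, the same change of level shifts the reaction energy by +3.6 kcal/mol in the median, by +2.7 kcal/mol to +4.7 kcal/mol in eight of ten; this step, one of those counted, lies inside that span. As to a further step of the class, add 3.6 kcal/mol to the value at B3LYP-D3(BJ)/def2-SVP, and the result estimates that step's reaction energy at B3LYP-D3(BJ)/def2-TZVP, usually to within 1.1 kcal/mol, as far as that span reaches from the median; the margin tells how well the one level can stand in for the other in this class, not how accurate either is. Applied to this step, the rule turns -43.3 kcal/mol into -39.7 kcal/mol (plus 3.6 kcal/mol); the value computed at B3LYP-D3(BJ)/def2-TZVP is -40.3 kcal/mol; the difference, 0.6 kcal/mol, is inside the margin.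

How often such an estimate holds was counted on some computed cases of the class; for further cases it may hold less often.

With the geometries unchanged, a better level, ωB97M-V/def2-TZVP, gives this step a reaction energy of -51.5 kcal/mol.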